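In `C/[N+:4]([O-:6])=[CH:5]/C#N.CS(=O)(=O)/[N:7]=[CH:1]/C>>CS(=O)(=O)[N:7]1[C@@H:5](C#N)[N:4](C)[O:6][C@@H:1]1C`, a cyano group sits on C5 and a methyl group on N4, the atom that also bears the formally negative O6. On the other partner, a methylsulfonyl group sits on N7 and a methyl group on C1. Two bonds form, C5-N7 and O6-C1, so a ring of five atoms closes. C5-N4 drops to a single bond, and N7-C1 drops to a single bond. As drawn, from left to right, this step is a 1,3-dipolar cycloaddition of a nitrone to an imine. The transition state is exo, and its reacting atoms form a ring of five atoms. How high is the barrier at this saddle point? Which number does that word mean once the kind of energy changes, and from which starting point is it counted?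

Unless the sentence names something else, read every energy as electronic energy at ωB97M-V/def2-TZVP on geometries from B3LYP-D3(BJ)/def2-SVP in the gas phase and every barrier as measured from the separated molecules. The calculation gives this saddle point a barrier of 13.4 kcal/mol at ωB97M-V/def2-TZVP//B3LYP-D3(BJ)/def2-SVP in the gas phase, in electronic energy, above the separated molecules. The zero-point term is the next to enter, and with it the saddle point has a barrier of 15.1 kcal/mol at ωB97M-V/def2-TZVP//B3LYP-D3(BJ)/def2-SVP in the gas phase, in electronic energy with zero-point energy, above the separated molecules. Enthalpy comes next, with a barrier of 14.3 kcal/mol at ωB97M-V/def2-TZVP//B3LYP-D3(BJ)/def2-SVP in the gas phase, in enthalpy, above the separated molecules. The step to free energy brings a barrier of 29.1 kcal/mol at ωB97M-V/def2-TZVP//B3LYP-D3(BJ)/def2-SVP in the gas phase, in free energy (harmonic, 1 atm), above the separated molecules. The treatment of the low modes is the next choice, and it leads to a barrier of 29.5 kcal/mol at ωB97M-V/def2-TZVP//B3LYP-D3(BJ)/def2-SVP in the gas phase, in free energy (low modes after Grimme, 1 atm), above the separated molecules. The standard state names the fixed pressure or concentration at which each species is taken, and for a dissolved species it is a fixed molar concentration. On that molar scale, the harmonic treatment gives a barrier of 27.3 kcal/mol at ωB97M-V/def2-TZVP//B3LYP-D3(BJ)/def2-SVP in the gas phase, in free energy (harmonic, 1 M), above the separated molecules. Its counterpart with the treated low modes is a barrier of 27.6 kcal/mol at ωB97M-V/def2-TZVP//B3LYP-D3(BJ)/def2-SVP in the gas phase, in free energy (low modes after Grimme, 1 M), above the separated molecules.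

Where else can the count begin? A second count gives the path a barrier of 25.8 kcal/mol at ωB97M-V/def2-TZVP//B3LYP-D3(BJ)/def2-SVP in the gas phase, in electronic energy, above the complex of the two partners. On the molar free-energy scale, the same saddle point has a barrier of 29.8 kcal/mol at ωB97M-V/def2-TZVP//B3LYP-D3(BJ)/def2-SVP in the gas phase, in free energy (harmonic, 1 M), above the complex of the two partners. As for the distance between the two zeros, counted from the complex of the two partners the barrier in electronic energy at B3LYP-D3(BJ)/def2-SVP in the gas phase is 16.7 kcal/mol higher than counted from the separated molecules. Keep basis-set superposition in mind: with a double-zeta basis, partners that sit close use each other's basis functions, so the complex and the saddle point both come out a few kcal/mol too low relative to the separated molecules. Where does the step lead? The step shows a reaction energy of -0.2 kcal/mol at B3LYP-D3(BJ)/def2-SVP in the gas phase, in electronic energy, between the minima at the two ends of the path. The step has a reaction energy of -8.3 kcal/mol at ωB97M-V/def2-TZVP//B3LYP-D3(BJ)/def2-SVP in the gas phase, in electronic energy, between the minima at the two ends of the path.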